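In `C=[C:5]=[CH:9][C:6](=[O:1])[O:2]O` the reacting atoms lie along one short chain. C6 is a carbonyl carbon that carries the oxo oxygen O1 and the peroxy oxygen O2, and O2 in turn bears a hydroxyl group. C6 is bonded to C9, which holds one hydrogen, and C9 is doubly bonded to C5, the central carbon of an allene unit that ends in a methylene group. In the product `C=[C:5]([O:2]O)[CH:9]=[C:6]=[O:1]` the hydroperoxy group stands on C5, while C9, C6 and O1 make up a ketene unit.

Reading one drawing against the other gives the changes. The bond O2-C5 forms. The bond C6-O2 breaks. C9-C5 drops to a single bond, and C6-C9 rises to a double bond. The terminal methylene group and the oxygen-oxygen bond are drawn alike on both sides. The hydroperoxy group thus migrates from C6 to C5 across C9, and at the saddle point the reacting atoms O2, C5, C9 and C6 form a ring of four atoms.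

The saddle point and the minima on both sides of it were optimised at B3LYP-D3(BJ)/def2-SVP; every other level enters as a single point on those structures. How high is the barrier for such a migration? Does the product minimum lie above or below the reactant minimum? And how far does each number depend on the level that is named with it?

A convention is needed here: barriers are counted from the minimum at the reactant end of the path; unless something else is named they are given in electronic energy, in the gas phase, at B3LYP-D3(BJ)/def2-SVP. At the geometry's own level the calculation finds a 43.5 kcal/mol barrier in electronic energy above the minimum at the reactant end of the path at B3LYP-D3(BJ)/def2-SVP in the gas phase. For the two ends of the path it returns a reaction energy in electronic energy between the minima at the two ends of the path at B3LYP-D3(BJ)/def2-SVP in the gas phase that comes to 5.5 kcal/mol.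

The same hybrid without the dispersion term comes next, and it yields a 44.0 kcal/mol barrier in electronic energy above the minimum at the reactant end of the path at B3LYP/def2-SVP//B3LYP-D3(BJ)/def2-SVP in the gas phase. As for the difference, set against B3LYP-D3(BJ)/def2-SVP, B3LYP/def2-SVP//B3LYP-D3(BJ)/def2-SVP moves the barrier, counted from the minimum at the reactant end of the path, by 0.5 kcal/mol, which counts as about the same, both in electronic energy in the gas phase. The accompanying quantity is a reaction energy in electronic energy between the minima at the two ends of the path at B3LYP/def2-SVP//B3LYP-D3(BJ)/def2-SVP in the gas phase that comes to 6.2 kcal/mol.

The remaining level differs in both its method and its basis set, and the single points on the optimised structures give a 48.5 kcal/mol barrier in electronic energy above the minimum at the reactant end of the path at M06-2X/def2-TZVP//B3LYP-D3(BJ)/def2-SVP in the gas phase. The product side is described by a reaction energy in electronic energy between the minima at the two ends of the path at M06-2X/def2-TZVP//B3LYP-D3(BJ)/def2-SVP in the gas phase that comes to 7.0 kcal/mol. For the barrier of this one saddle point, set against B3LYP-D3(BJ)/def2-SVP, M06-2X/def2-TZVP//B3LYP-D3(BJ)/def2-SVP raises the barrier, counted from the minimum at the reactant end of the path, by 5.0 kcal/mol, both in electronic energy in the gas phase.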